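`C[C:8]#[N+:6][CH2-:1].COc1ccccc1[C:5]#[C:4]C>>COc1ccccc1[C:5]1=[C:4](C)[CH2:1][N:6]=[C:8]1C`

`[CH:8]#[N+:6][CH2-:1].COc1ccccc1[C:5]#[C:4]C>>COc1ccccc1[C:5]1=[C:4](C)[CH2:1][N:6]=[CH:8]1`

The two reactions drawn here belong to one class: read from left to right, each is a 1,3-dipolar cycloaddition of a nitrile ylide to an alkyne.

One change between the structures: C8 carries a methyl group in the methyl member and a hydrogen atom in the hydrogen member. Everything else in the two drawings is identical. Note to self on the ylide: it is a three-atom chain, with C8 triple-bonded to N6 and N6 singly bonded to C1, a methylene end. N6 has the formal plus charge, C1 the formal minus charge. The partner is one molecule for both members: an alkyne with its triple bond between C5 and C4, a methyl group on C4 and a benzene ring on C5. That ring has a methoxy group on the carbon next to the one holding C5. Bonds to track, the same in both members: C8-C5 forms and C1-C4 forms, so the ends of the ylide join the ends of the alkyne. No bond breaks as drawn. C5-C4 is triple in the alkyne and double in the product. The changed group stands directly on C8, an atom that takes a new bond. Each product is a neutral five-membered ring of four carbons and one nitrogen. Going round it: C5, C4, C1, N6, C8, back to C5. C1 is a methylene in the ring, and N6 carries a double bond to C8.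

All barriers here come from one level, B3LYP-D3(BJ)/def2-SVP, in the gas phase; which barrier is the lower is said only for gaps over 1.0 kcal/mol; the geometries come from B3LYP-D3(BJ)/def2-SVP for both kinds of energy, the harmonic frequencies from the same level; either member's barrier starts from the separated molecules; for the free energies every molecule counts as an ideal gas at 1 atm and 298.15 K; two freely moving molecules have become one body at the saddle point, which trades translation and rotation for vibration, and the free energy counts this trade where the electronic energy does not.

The methyl member's barrier stands at 5.9 kcal/mol and the hydrogen member's at 9.2 kcal/mol in electronic energy, a gap of 3.3 kcal/mol with the methyl member as the lower.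

For the methyl member the barrier in free energy is 19.0 kcal/mol, for the hydrogen member it is 22.5 kcal/mol; the gap is 3.5 kcal/mol, and the lower barrier is the methyl member's.

Going from electronic energy to free energy, the barrier of the methyl member moves by +13.1 kcal/mol, that of the hydrogen member by +13.3 kcal/mol; the gap, the hydrogen member's barrier less the methyl member's, goes from +3.3 kcal/mol to +3.5 kcal/mol: a move of 0.2 kcal/mol.

Over 136 counted pairs, made of 153 reactions of this class, a gap moves by 0.5 kcal/mol in the median where a barrier moves by 12.6 kcal/mol (sizes alone), and by 1.1 kcal/mol or less in eight pairs of ten; the order that is called in electronic energy, in 99 pairs, stands in free energy in 86, is turned round in 1 and is too close to call in 12; this pair is one of those counted.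

Where a further pair of the class comes in, the gap in electronic energy stands for the gap in free energy, give or take 1.1 kcal/mol in eight cases of ten; against a gap's 0.5 kcal/mol, a barrier's own median move is 12.6 kcal/mol: twice as much or more; the 1.1 kcal/mol comes from the spread of the gaps' moves and says nothing of the error of the harmonic treatment.

For this pair the gap's move is 0.2 kcal/mol: within the 1.1 kcal/mol that covers eight cases of ten; and the order stands: the lower barrier is the methyl member's in electronic energy and in free energy.

How often such an estimate holds was counted on some computed cases of the class; for further cases it may hold less often.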